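In the reactant `C/[C:6](=[N:9]\C(F)(F)F)[O:3][c:4]1ccccc1`, the carbon C6 carries a methyl group, a double bond to N9 and a single bond to O3. N9 bears a trifluoromethyl group, and O3 is joined to a phenyl ring through the ring carbon C4. In the product `C[C:6]([N:9](C(F)(F)F)[c:4]1ccccc1)=[O:3]`, the phenyl ring stands on N9 beside the trifluoromethyl group, and O3 is a carbonyl oxygen on C6. The drawings fix what must change. C4-N9 forms and C4-O3 breaks, so the phenyl ring passes from oxygen to nitrogen. O3-C6 rises to a double bond, and C6-N9 drops to a single bond.

From these structures one would expect the nitrogen to attack C4 while the oxygen is still attached. The forecaster reasoned that the trifluoromethyl group would drain electron density from N9 and leave it a weak nucleophile. It reasoned that the phenyl ring would offer no help with the negative charge building at C4. The forecaster assumed that the disruption of the ring would count for more than the driving force toward the amide. The substituents, then, would work against the step. The forecaster expected the bond to nitrogen to lead the bond to oxygen, since the ring should accept nitrogen before expelling oxygen. Both changes should fall within a single transition state with no discrete intermediate, so the path should run in one stage. The transition state should be central, with both bonds partly made and partly broken there.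

What the calculation can speak to is the height of the saddle point, its place on the path and the progress of the two bonds at C4. Barriers are counted from the minimum at the reactant end of the path; unless something else is named they are given in electronic energy, in the gas phase, at B3LYP-D3(BJ)/def2-SVP. The charges are IAO charges and the bond orders are of Wiberg's kind, in the IAO basis. The atoms to look at are those around C4, beginning on the reactant side.

At 2% of the stretch of the path in which the bonds change the electronic energy at B3LYP-D3(BJ)/def2-SVP in the gas phase is 21.5 kcal/mol above the minimum at the reactant end of the path, with C4-N9 at 2.23 Å (bond order 0.05), C4-O3 at 1.46 Å (0.89).

Then comes the saddle point, with the same two contacts in view. At 49% of that stretch the energy is 45.6 kcal/mol, with C4-N9 at 1.92 Å (bond order 0.45), C4-O3 at 1.84 Å (0.47). Where on the path does it lie? The transition state lies at 49% of the stretch of the path in which the bonds change. The blind forecast that the transition state would be central holds: judged by how far the bond changes have come, the transition state is central.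

How high is that saddle point? The climb to it comes out as a barrier in electronic energy above the minimum at the reactant end of the path at B3LYP-D3(BJ)/def2-SVP in the gas phase that comes to 45.6 kcal/mol. Beside it stands a barrier in electronic energy above the minimum at the reactant end of the path at ωB97M-V/def2-TZVP//B3LYP-D3(BJ)/def2-SVP in the gas phase that comes to 47.1 kcal/mol. On the height of the climb, the blind forecast of 46.0 kcal/mol for the barrier in electronic energy above the minimum at the reactant end of the path at B3LYP-D3(BJ)/def2-SVP in the gas phase lies 0.4 kcal/mol over the calculated value and counts as a hit.

How do the two bonds at C4 compare in their progress? C4-N9 reaches half of its change at 51% of the stretch of the path in which the bonds change, and C4-O3 reaches half of its change at 48% of that stretch. At the transition state, C4-O3 and C4-N9 are about equally far along. As to the sequence of the two bonds, the blind forecast that C4-N9 would change before C4-O3 along the path stays open: the calculation does not settle it.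

What stands at the product side of the stretch? At 96% of the stretch of the path in which the bonds change the electronic energy at B3LYP-D3(BJ)/def2-SVP in the gas phase is 15.8 kcal/mol above the minimum at the reactant end of the path, with C4-N9 at 1.58 Å (bond order 0.89), C4-O3 at 2.23 Å (0.05). The blind forecast that the path would run in one stage holds: the path runs in one stage.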